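You asked: how high is the barrier of this step, and what exactly does that number mean?

Let us start with the reaction as drawn: `O=C(C(F)(F)F)[C:5](/[CH:7]=[CH:4]/CCC[CH:1]=[CH2:6])=[CH2:3]>>O=C(C(F)(F)F)[C:5]1=[CH:7][C@@H:4]2CCC[C@@H:1]2[CH2:6][CH2:3]1`. The trifluoroacetyl group sits on C5, which also carries the methylene end C3 and is bonded to C7. C7 is double-bonded to C4. C4 carries a chain of three methylene groups ending at C1, and C1 is double-bonded to the methylene end C6. Two bonds form, C4-C1 and C3-C6. C7-C5 rises to a double bond. C4-C7, C5-C3 and C1-C6 each drops to a single bond. The product has a six-membered ring fused to a five-membered ring.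

As drawn, from left to right, this step is an intramolecular Diels-Alder reaction.

Before any energy, think about what the structures suggest. The forecaster reasoned that the trifluoroacetyl group would leave the four-carbon unit electron poor, facing a plain terminal alkene. The forecaster judged this pairing a mismatch that should make the step not especially fast. The forecaster expected the tether to help by holding the two ends close. The forecaster reasoned that trading two pi bonds for two sigma bonds should release energy. The product should also keep its new alkene conjugated to the carbonyl.

Now for your number, and first its terms: the level is ωB97M-V/def2-TZVP//B3LYP-D3(BJ)/def2-SVP in the gas phase, the energies are given in electronic energy and a barrier is counted from the reactant at its lowest located minimum, unless something else is named. The calculation gives a 20.0 kcal/mol barrier above the reactant at its lowest located minimum, in electronic energy at ωB97M-V/def2-TZVP//B3LYP-D3(BJ)/def2-SVP in the gas phase. The blind forecast of 27.0 kcal/mol for the barrier in electronic energy above the reactant at its lowest located minimum at ωB97M-V/def2-TZVP//B3LYP-D3(BJ)/def2-SVP in the gas phase turned out 7.0 kcal/mol too high.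

One saddle point can be quoted with several correct numbers, so how does the barrier depend on the method? With the saddle point and the minima on both sides kept as optimised at B3LYP-D3(BJ)/def2-SVP, the barrier in electronic energy above the reactant at its lowest located minimum in the gas phase comes to 13.7 kcal/mol at B3LYP-D3(BJ)/def2-SVP, 11.6 kcal/mol at PBE0-D3(BJ)/def2-SVP, 13.1 kcal/mol at PBE0-D3(BJ)/def2-TZVP, 20.7 kcal/mol at ωB97X-D/def2-TZVP and 20.0 kcal/mol at ωB97M-V/def2-TZVP. Each method can also be set beside the one that produced the geometries. First, in electronic energy in the gas phase, the change from B3LYP-D3(BJ)/def2-SVP to PBE0-D3(BJ)/def2-SVP//B3LYP-D3(BJ)/def2-SVP lowers the barrier, counted from the reactant at its lowest located minimum, by 2.1 kcal/mol. Next, in electronic energy in the gas phase, the change from B3LYP-D3(BJ)/def2-SVP to PBE0-D3(BJ)/def2-TZVP//B3LYP-D3(BJ)/def2-SVP moves the barrier, counted from the reactant at its lowest located minimum, by 0.6 kcal/mol: the two values count as about the same. Finally, in electronic energy in the gas phase, the change from B3LYP-D3(BJ)/def2-SVP to ωB97X-D/def2-TZVP//B3LYP-D3(BJ)/def2-SVP raises the barrier, counted from the reactant at its lowest located minimum, by 7.0 kcal/mol.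

Where does the step lead? The path ends with a -42.4 kcal/mol reaction energy between the minima at the two ends of the path, in electronic energy at ωB97M-V/def2-TZVP//B3LYP-D3(BJ)/def2-SVP in the gas phase. The same path shows a -40.3 kcal/mol reaction energy between the minima at the two ends of the path, in electronic energy at B3LYP-D3(BJ)/def2-SVP in the gas phase. The calculation also yields a -44.0 kcal/mol reaction energy between the reactant and the product, each at its lowest located minimum, in electronic energy at ωB97M-V/def2-TZVP//B3LYP-D3(BJ)/def2-SVP in the gas phase. The blind forecast of -38.0 kcal/mol for the reaction energy in electronic energy between the reactant and the product, each at its lowest located minimum at ωB97M-V/def2-TZVP//B3LYP-D3(BJ)/def2-SVP in the gas phase turned out 6.0 kcal/mol too high.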